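`C[C:4](Cl)=[C:9]=O.CCC[CH:2]=[O:6]>>CCC[C@@H:2]1[C@@:4](C)(Cl)[C:9](=O)[O:6]1`

`CO[C:4](C)=[C:9]=O.CCC[CH:2]=[O:6]>>CCC[C@H:2]1[C@:4](C)(OC)[C:9](=O)[O:6]1`

Read from left to right, both reactions drawn here are of one class: each is a [2+2] cycloaddition of a ketene with a carbonyl compound to a beta-lactone.

The single change between the two structures is the group on C4: the chloro member carries a chlorine atom there, and the methoxy member carries a methoxy group, bound through its oxygen. A methyl group on C4 is common to both. C4 is the substituted end of the ketene, and C9 is its central carbon, double-bonded to C4 and to the ketene oxygen. The partner in both reactions is an aldehyde with a propyl chain on its carbonyl carbon C2, which is double-bonded to O6. Two bonds form in both members: C4-C2 joins the substituted ketene end to the aldehyde carbon, and C9-O6 joins the central ketene carbon to the aldehyde oxygen. C4-C9 drops to a single bond, and C2-O6 drops to a single bond. The changed group sits directly on C4, an atom that gains a bond, and it stays there in the product. Each product is a beta-lactone, a four-membered ring. In that ring, C9 is the carbonyl carbon, C2 bears the propyl chain, and C4 bears the methyl group and the chlorine atom in the chloro member, or the methyl group and the methoxy group in the methoxy member.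

The barriers are told at B3LYP-D3(BJ)/def2-SVP, in the gas phase, all of them; both kinds of energy are asked on one set of geometries, optimised at B3LYP-D3(BJ)/def2-SVP, with the harmonic frequencies from there; a gap is called only where it is larger than 1.0 kcal/mol; for either member a barrier is the height above the separated molecules; the free energies are for 298.15 K, each molecule taken as an ideal gas at 1 atm; at the saddle point the two molecules move as one: of two molecules' translation and rotation only one molecule's is left, and the free energy counts that loss where the electronic energy does not.

In electronic energy, the chloro member has a barrier of 16.6 kcal/mol and the methoxy member one of 10.9 kcal/mol: the two lie 5.7 kcal/mol apart, and the methoxy member has the lower barrier.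

For the chloro member the barrier in free energy is 30.5 kcal/mol, for the methoxy member it is 25.8 kcal/mol; the gap is 4.7 kcal/mol, and the lower barrier is the methoxy member's.

Between electronic energy and free energy the two barriers move by +13.9 kcal/mol (the chloro member) and +14.9 kcal/mol (the methoxy member); the methoxy member's barrier less the chloro member's makes a gap of -5.7 kcal/mol before the change and of -4.7 kcal/mol after, a move of 1.0 kcal/mol.

Taking the counted pairs of the class together, 461 pairs of 357 reactions, by size, the median move is 14.1 kcal/mol for a barrier and 0.3 kcal/mol for a gap, and eight gaps of ten move by 0.8 kcal/mol or less; where the gap is called in electronic energy, in 338 pairs, the order holds in free energy in 325, turns in none and is too close to call in 13; this pair is one of those counted.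

When a further pair of the class is taken up, carry the gap over from electronic energy to free energy unchanged and allow 0.8 kcal/mol, which covers eight cases of ten; against a gap's 0.3 kcal/mol, a barrier's own median move is 14.1 kcal/mol: twice as much or more; these numbers leave aside how near the harmonic treatment comes to the truth.

With 1.0 kcal/mol, the move of this pair's gap lies beyond the 0.8 kcal/mol that eight of ten keep; the pair's order holds: the methoxy member has the lower barrier in electronic energy and in free energy.

How often such an estimate holds was counted on some computed cases of the class; for further cases it may hold less often.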